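The groups on and next to the reacting atoms can be read off the reaction as drawn, `CC[C@@H:5]1[C:2](=O)[CH:4]=[C:6]1C>>CC/[CH:5]=[C:6](\C)[CH:4]=[C:2]=O`. As drawn, from left to right, this step is an electrocyclic ring opening of a cyclobutenone to a vinylketene.

Which groups sit on these atoms? C5 carries an ethyl group and one hydrogen, and the drawing fixes its configuration. C2 is the carbonyl carbon and bears the oxygen. C6 carries a methyl group, and C4 carries one hydrogen.

How are these atoms joined in the reactant? The molecule has a ring of four carbons, with C2, C4, C6 and C5 in that sequence around it. The ring double bond is C4-C6. C2 stands between C4 and C5, so the carbonyl group has the alkene carbon C4 on one side and the ethyl-bearing carbon C5 on the other. C5 is the one ring atom with four single bonds.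

Which bonds change? C2-C5 breaks, and this opens the ring. C4-C6 drops to a single bond. C2-C4 rises to a double bond, and C6-C5 rises to a double bond. No atoms that were apart become bonded, and every hydrogen stays on its carbon, so the product is an isomer of the reactant.

What is new in the product? It is an open chain. C2 now bears two double bonds, one to the oxygen and one to C4, and this is the ketene end. C5 has lost its stereocentre and bears the ethyl group and its hydrogen on a new double bond, where the drawing places the ethyl group and the methyl group of C6 on the same side.

Gas phase, electronic energies, barriers from the reactant at its lowest located minimum; the geometries come from B3LYP-D3(BJ)/def2-SVP. Between B3LYP/def2-SVP and B3LYP-D3(BJ)/def2-SVP this step's barrier moves by -0.1 kcal/mol: from 26.5 kcal/mol to 26.4 kcal/mol. The class's own record, 578 steps computed alike: a median move of -0.5 kcal/mol, eight of ten from -1.3 kcal/mol to +0.1 kcal/mol: this step lies inside that span. A small median move, -0.5 kcal/mol: on a next step of this class computed alike allow for 0.8 kcal/mol around the barrier at B3LYP/def2-SVP with the median added: so near the sum came to the barrier at B3LYP-D3(BJ)/def2-SVP in eight of ten or more of these steps. Tried on this step: 26.0 kcal/mol expected, 26.4 kcal/mol found at B3LYP-D3(BJ)/def2-SVP: off by 0.4 kcal/mol, inside the allowance.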